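The forecaster could see the structures and the list of bonds that change. Its view was the reaction as drawn: `C#[C:2][CH:3](N)[CH2:9][C:4](=O)O>>N[CH:3]=[CH2:9].C#[C:2][C:4](=O)O`. It could see no number of the calculation: no energy, no length and no bond order.

What do the drawings settle? C3 carries the amino group and the alkynyl carbon C2. C3 is also joined to C9, a methylene carbon, and C9 is joined to the carboxyl carbon C4. In the products C2 is bonded to C4, so the new bond C4-C2 forms, C3-C2 breaks and C9-C4 breaks. C3-C9 rises to a double bond in the fragment that keeps the amino group. The other fragment keeps the alkyne and the carboxyl group. The reacting atoms C2, C3, C9 and C4 form a ring of four atoms at the transition state.

What would such a ring cost? The forecaster reasoned that an array of four atoms would be costly. It expected the migrating carbon C2 to sit between its old and new partners with poor overlap on both sides. It thought that the amino group on C3 would donate its lone pair into the site losing electron density as C2 departed. It reasoned that the carboxyl carbon C4 would bind the incoming C2 while its own bond to C9 loosened. The forecaster judged that these features would soften the cost, and it reasoned that a strong carbon-carbon bond to a carbonyl carbon would still keep the barrier above those of ordinary pericyclic processes.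

What would the saddle point look like? The forecaster argued that the amino push and the carbonyl pull would make the fragmentation keep pace with the migration. It expected C4-C2 and C9-C4 to stand near their midpoints, with C3-C2 partly cleaved. It concluded that the transition state should sit in the middle of the path.

Before any height can be quoted, its zero has to be fixed. Barriers are counted from the minimum at the reactant end of the path; unless something else is named they are given in electronic energy, in the gas phase, at M06-2X/def2-TZVP//B3LYP-D3(BJ)/def2-SVP. How high, then, is the climb? On the geometries optimised at B3LYP-D3(BJ)/def2-SVP, the saddle point's and those of the minima on both sides, the barrier in electronic energy above the minimum at the reactant end of the path in the gas phase comes to 71.0 kcal/mol at B3LYP-D3(BJ)/def2-SVP, 73.1 kcal/mol at ωB97M-V/def2-TZVP and 74.1 kcal/mol at M06-2X/def2-TZVP. The blind forecast of 60.0 kcal/mol for the barrier in electronic energy above the minimum at the reactant end of the path at M06-2X/def2-TZVP//B3LYP-D3(BJ)/def2-SVP in the gas phase lies 14.1 kcal/mol under the calculated value.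

What separates the two ends of the path? The calculation arrives at a reaction energy in electronic energy between the minima at the two ends of the path at M06-2X/def2-TZVP//B3LYP-D3(BJ)/def2-SVP in the gas phase that comes to 24.2 kcal/mol.

The distances come next. Take the bond between the carboxyl carbon and the alkynyl carbon. The optimised structures have a C4-C2 distance of 1.45 Å at the product end of the path and a C4-C2 distance of 1.82 Å at the transition state. The forecast of 2.10 Å for C4-C2 is 0.28 Å longer than the calculated value.

The carboxyl carbon also has an old partner to give up. For that bond the calculation has a C9-C4 distance of 1.51 Å at the reactant end of the path and a C9-C4 distance of 1.56 Å at the transition state. The forecast of 2.00 Å for C9-C4 is 0.44 Å longer than the calculated value.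

One breaking bond remains, the one that held the alkynyl carbon to the amino-bearing carbon. Its computed distances are a C3-C2 distance of 1.48 Å at the reactant end of the path and a C3-C2 distance of 2.27 Å at the transition state. C3-C2 at the transition state, 2.27 Å, is longer than C9-C4, 1.56 Å.

Distances by themselves leave open how far each bond has changed, and a sceptic wants a second measure. The bond orders are of Wiberg's kind, in the IAO basis and the charges are IAO charges, at B3LYP-D3(BJ)/def2-SVP.

How is charge shared on the carbons concerned? The computed values are a charge of -0.06 e on C2 at the reactant end of the path and a charge of -0.23 e on C2 at the transition state. Beside them stand a charge of 0.00 e on C3 at the reactant end of the path and a charge of 0.16 e on C3 at the transition state.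

Now the bonds themselves. The calculation assigns C4-C2 with a bond order of 0.58, C3-C2 with a bond order of 0.20 and C9-C4 with a bond order of 0.88. C4-C2 has made 57% of its change in bond order. C3-C2 has made 81% of its change in bond order. C9-C4 has made 10% of its change in bond order. At the transition state, C9-C4 is less advanced than C4-C2, and C3-C2 is further along than C9-C4 at the transition state. The cleavage of C9-C4 thus lags behind the forecast, which had it near its midpoint and keeping pace with the migration.

What do the three bonds come to as a set? The three forming and breaking bonds have made 49% of their change in bond order on average at the transition state, and the computed structure has a synchronicity of 0.60 at the transition state. The path has a single stage.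

That brings the question to the look of the whole saddle point. The blind forecast that the transition state would be central holds: this is a central transition state.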